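`c1coc(C/[C:1](=[O+:8]/[O-:7])[CH2:3]c2ncco2)n1>>c1coc(C/[C:1]([O:8][OH:7])=[CH:3]/c2ncco2)n1`

`CCC/[C:1]([CH2:3]CC)=[O+:8]/[O-:7]>>CCC/[C:1](=[CH:3]/CC)[O:8][OH:7]`

The two reactions drawn here belong to one class: read from left to right, each is a 1,4-shift of a hydrogen from the syn alkyl group of a carbonyl oxide to its end oxygen.

What stays the same in the oxazol-2-yl member and the ethyl member is the reacting core. C1 is doubly bonded to O8, which carries the positive formal charge, and O7, bonded to O8, carries the negative one. C3 is singly bonded to C1 and bears H3. In each reactant, C1 holds two arms of identical constitution, and the labels mark one of them as the arm that reacts.

In both reactions, H3-O7 forms and H3-C3 breaks. C3-C1 rises to a double bond, and C1-O8 drops to a single bond. The two oxygen atoms stay bonded to each other, and the product carries no formal charges.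

The one group that is changed stands on C3, an atom that loses a bond in the reaction. In the oxazol-2-yl member, this group is an oxazol-2-yl ring; in the ethyl member, it is an ethyl group. The oxazol-2-yl ring has five members, namely three carbons, one nitrogen and one oxygen, and it is attached through the carbon between the two heteroatoms. The same group also stands on the second arm, one carbon away from C1, where no bond is made or broken.

Each product is an alkenyl hydroperoxide: C1 bears O8, O8 bears O7, and O7 bears the former H3, while C3 keeps one hydrogen and the changed group.

The numbers compared are electronic energies at B3LYP-D3(BJ)/def2-SVP; two barriers that lie 1.0 kcal/mol or less apart count as too close to call; both members' barriers are counted from the reactant at its lowest located minimum; one set of geometries, from the gas phase, serves both media.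

In the gas phase one finds a barrier of 20.1 kcal/mol for the oxazol-2-yl member and of 18.4 kcal/mol for the ethyl member: the two lie 1.7 kcal/mol apart, and the ethyl member has the lower barrier.

In a conductor-like polarizable continuum model of acetonitrile the calculation gives 19.9 kcal/mol for the oxazol-2-yl member and 21.6 kcal/mol for the ethyl member, a gap of 1.7 kcal/mol with the oxazol-2-yl member as the lower.

Going from the gas phase to the conductor-like model of acetonitrile, the barrier of the oxazol-2-yl member moves by -0.2 kcal/mol, that of the ethyl member by +3.2 kcal/mol; the gap between the two, counted as the ethyl member's barrier less the oxazol-2-yl member's, changes from -1.7 kcal/mol to +1.7 kcal/mol, by 3.4 kcal/mol.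

Taking the counted pairs of the class together, 82 pairs of 38 reactions, a barrier's move has a median size of 2.2 kcal/mol, a gap's move one of 0.9 kcal/mol, and eight of ten gaps move by no more than 1.9 kcal/mol; of the 54 pairs whose gap is called in the gas phase, the order is kept in the conductor-like model of acetonitrile by 46, turned round by 1 and too close to call for 7; the count holds this pair too.

Where a further pair of the class comes in, the gap in the gas phase stands for the gap in the conductor-like model of acetonitrile, give or take 1.9 kcal/mol in eight cases of ten; the barriers themselves move at least twice as far: 2.2 kcal/mol in the median against 0.9 kcal/mol; these numbers leave aside how near the continuum model comes to the truth.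

This pair's gap moves by 3.4 kcal/mol, beyond the 1.9 kcal/mol that eight of ten keep; the pair's order turns: the ethyl member has the lower barrier in the gas phase, the oxazol-2-yl member in the conductor-like model of acetonitrile.

How often such an estimate holds was counted on some computed cases of the class; for further cases it may hold less often.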